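As a bench chemist I start with what hangs where. In `FC(F)(F)/[CH:6]=[CH:9]/[C+](Cl)[CH:5]=[CH2:4]` a trifluoromethyl group sits on C6, and C6 is double-bonded to C9. The central carbon, bonded to both C9 and C5, carries the chlorine and the formal positive charge. At the other end, C4 is a bare methylene end, double-bonded to C5. The drawn product is `FC(F)(F)[C@@H:6]1[CH2:4][CH+:5]C(Cl)=[CH:9]1`. It holds a five-membered ring, with the chlorine on a ring double bond. In that product the formal positive charge stands on C5, and C6 keeps its trifluoromethyl group.

So C4-C6 is the new bond. C4-C5 drops to a single bond, C9-C6 drops to a single bond, and the bond from C9 to the chlorine-bearing carbon rises to a double bond.

As drawn, from left to right, this step is a 4 pi electrocyclic ring closure of a pentadienyl cation.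

Two things are open. How close do the two ends get at the saddle point, and what is left of the two drawn double bonds there? Bond orders are Wiberg bond orders in the IAO basis and charges are IAO charges, at B3LYP-D3(BJ)/def2-SVP. The optimised saddle point has C4-C6 measuring 2.16 Å at the transition state, and the closed ring has C4-C6 measuring 1.54 Å at the product end of the path. C4-C6 has covered 38% of the way to its product bond order at the transition state. The saddle point also shows C4-C6 with a bond order of 0.40, C4-C5 with a bond order of 1.43 and C9-C6 with a bond order of 1.43. Where does that put this point on the road from reactant to product? The saddle point is early, and the path has a single stage.

What happens to the charge on the two carbons that meet? The calculation puts a charge of -0.11 e on C4 at the reactant end of the path and a charge of -0.15 e on C4 at the transition state. The other end has a charge of -0.05 e on C6 at the reactant end of the path and a charge of -0.09 e on C6 at the transition state.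

Now the question any chemist planning this closure asks: how high is the climb? Barriers are counted from the reactant at its lowest located minimum; unless something else is named they are given in electronic energy, in the gas phase, at ωB97M-V/def2-TZVP//B3LYP-D3(BJ)/def2-SVP. For this closure the calculation arrives at a barrier of 12.7 kcal/mol in electronic energy above the reactant at its lowest located minimum at ωB97M-V/def2-TZVP//B3LYP-D3(BJ)/def2-SVP in the gas phase.

Does a surrounding medium change that climb? Going from the gas phase to the SMD (solvation model based on density) continuum model of toluene at B3LYP-D3(BJ)/def2-SVP, in electronic energy, lowers the barrier, counted from the reactant at its lowest located minimum, by 2.6 kcal/mol. In the polar case, going from the gas phase to the SMD (solvation model based on density) continuum model of acetonitrile at B3LYP-D3(BJ)/def2-SVP, in electronic energy, lowers the barrier, counted from the reactant at its lowest located minimum, by 5.2 kcal/mol.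

Where does the step end? The ring closure comes out with a reaction energy in electronic energy between the separate, relaxed molecules of the two sides at ωB97M-V/def2-TZVP//B3LYP-D3(BJ)/def2-SVP in the gas phase that comes to -15.6 kcal/mol.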